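`[CuH:1]<-1(<-[C]2N(c3c(C)cc(C)cc3C)C=CN2c2c(cc(cc2C)C)C)<-[CH2:4]=[CH:3]1[C@H](C#N)OC(=O)C`

Both sides keep the nitrile and the acetate on the same carbon, and that carbon stays bonded to C3. The carbene stays on the metal too. I write the step out. `[CuH:1]<-1(<-[C]2N(c3c(C)cc(C)cc3C)C=CN2c2c(cc(cc2C)C)C)<-[CH2:4]=[CH:3]1[C@H](C#N)OC(=O)C>>[Cu:1](<-[C]1N(C=CN1c1c(C)cc(C)cc1C)c1c(C)cc(C)cc1C)[CH2:4][CH2:3][C@@H](OC(C)=O)C#N`

The step is an insertion of an alkene into a copper-hydrogen bond that leaves copper on the end carbon.

I read the metal first. In the starting complex Cu1 carries a dimesityl imidazolylidene carbene. Cu1 also holds H1, and it holds the C3-C4 alkene side-on. Now I look for the atoms that move. As the drawing has it, C3-H1 forms, and Cu1-H1 and Cu1-C3 break.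

What does the drawing leave open? Which end of the alkene takes H1? The direction of addition was set by the drawing and not found by the calculation, and the direction that puts Cu1 on C3 is not told here. Which spin state do I take? All three points were calculated with paired spins, as a singlet. Does any other part of the molecule get a try? No other reactive group of the molecule was tested.

I need numbers now.

The source of geometries and energies is a neural network potential named OrbMol v2; the potential was trained to reproduce ωB97M-V/def2-TZVPD, and a small network, taught at that level on copper hydride insertions that leave copper on the inner carbon and on like steps at other metals, but on none that leave copper on the end carbon, corrected both geometries and energies.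

I start with the shape. Does H1 stay on Cu1 on the way up? Cu1-H1 runs from 1.56 Å in the starting form to 1.62 Å at the top of the barrier. Does Cu1 let go of C3 at this stage? In the starting form Cu1-C3 is 2.01 Å, at the top of the barrier 2.02 Å. Does the alkene still hold its two carbons as before? C3-C4 is 1.38 Å in the starting form and 1.44 Å at the top of the barrier. And where has H1 got to? At the top of the barrier C3-H1 comes to 1.58 Å.

In the final form the former H1 sits on C3, and C4 carries Cu1 with its carbene. No bond lengths are given for the end, as too few were checked.

Now I turn to the cost of the step.

Barriers are counted from the starting form, as gas-phase electronic energy.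

The path passes a saddle point 13.9 kcal/mol above the start.

The barrier comes from a single starting conformer.

Zero-point energy is missing from the electronic energies, and a hydrogen moves in this step. Does the step pay that back? Counted from the start, the final form is 25.1 kcal/mol lower. That leaves 39.0 kcal/mol for the reverse step.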